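`CN(C)C(=O)[C@H]1C[C@H:5]2[N:6]=[N:7][C@@H:4]1[CH:3]=[N:2]2>>CN(C)C(=O)[C@H]1C[CH:5]=[N:2][CH:3]=[CH:4]1.[N:7]#[N:6]`

`CC(C)(C)[C@H]1C[C@H:5]2[N:6]=[N:7][C@@H:4]1[CH:3]=[N:2]2>>CC(C)(C)[C@H]1C[CH:5]=[N:2][CH:3]=[CH:4]1.[N:7]#[N:6]`

One class holds both reactions shown: taken from left to right as drawn, either one is a retro-Diels-Alder loss of dinitrogen from the bridged adduct of an azine and an alkene or allene.

The two reactions differ in a single group on the same ring carbon: a dimethylcarbamoyl group in the dimethylcarbamoyl member, a tert-butyl group in the tert-butyl member. The left-hand side of each reaction holds one bridged molecule. Its bridgeheads, C4 and C5, are joined by three bridges of two atoms each: N7 and N6, double-bonded to each other; C3 and N2, also double-bonded to each other; and a pair of saturated carbons, the group-bearing carbon on C4 and a methylene carbon on C5. The right-hand side of each reaction holds two molecules: a six-membered ring containing N2, and dinitrogen, made up of N6 and N7. In both members, C4-N7 and N6-C5 are gone. N2-C3 drops to a single bond. C4-C3 rises to a double bond, as does C5-N2, and N7-N6 rises to a triple bond. The group-bearing carbon is itself none of the labelled atoms. On the left-hand side, the group sits next to the bridgehead C4, on the carbon bonded to it. On the right-hand side, the same carbon is bonded to C4, now an atom of the ring's carbon-carbon double bond, and the group again sits next to C4.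

Both reaction energies are defined alike: the difference between the separate, relaxed molecules of the two sides, with the left-hand side subtracted; which member has the lower, that is the more negative, reaction energy is said only for differences above 1.0 kcal/mol; the structures of reactants and products were optimised once, at B3LYP-D3(BJ)/def2-SVP, and their harmonic frequencies come from that level too; the level B3LYP-D3(BJ)/def2-SVP and the gas phase are common to the four reaction energies; the conditions behind a free energy are an ideal gas at 1 atm for each molecule, and 298.15 K; two product molecules have more free motion than the one reactant had, and only the free energy counts that gain of entropy.

In electronic energy the reaction energy of the dimethylcarbamoyl member is -31.6 kcal/mol and that of the tert-butyl member -30.8 kcal/mol; with a difference of 0.8 kcal/mol no lower member is named.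

In free energy, -47.5 kcal/mol is computed as the reaction energy of the dimethylcarbamoyl member, -46.2 kcal/mol as that of the tert-butyl member: a difference of 1.3 kcal/mol, and the dimethylcarbamoyl member lies lower.

The difference, the tert-butyl member's reaction energy less the dimethylcarbamoyl member's, is what a formal exchange would cost or give: the tert-butyl member's reaction forwards together with the dimethylcarbamoyl member's backwards.

The step from electronic energy to free energy changes the reaction energy of the dimethylcarbamoyl member by -15.9 kcal/mol and that of the tert-butyl member by -15.4 kcal/mol: the difference goes from +0.8 kcal/mol to +1.3 kcal/mol, a change of 0.5 kcal/mol.

For 416 counted pairs from 385 reactions of the class, the median shift of a reaction energy is 15.3 kcal/mol in size, the median change of a difference 0.2 kcal/mol; eight in ten differences change by 0.4 kcal/mol or less; a lower member is named in electronic energy in 191 pairs; in free energy that member stays lower in 174, gives way in none, and the call is too close in 17; this pair is one of the pairs counted for the class.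

For a pair of the class that was not counted, take the difference as it stands in electronic energy and use that value in free energy: eight pairs out of ten stay within 0.4 kcal/mol; the ranking is kept in 174 of 191 ranked pairs; a difference changes by 0.2 kcal/mol in the median, a reaction energy on its own shifts by 15.3 kcal/mol: at least twice as much; the accuracy of the harmonic treatment is not what these counts test.

Carried over unchanged, this pair's difference would be off by 0.5 kcal/mol, outside the 0.4 kcal/mol allowed; and a ranking is possible in free energy (the dimethylcarbamoyl member lower) but not in electronic energy.

How often such an estimate holds was counted on some computed cases of the class; for further cases it may hold less often.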